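How high is the barrier of this step, when one saddle point seems to carry several numbers?

Begin with the drawing: `COC1C(=O)c2c(n(c(C)c2[CH:5]=[O:10])C)C(C=1)=O.O=[C:2]([OH:7])[C@H]1[N:8]([C:1]2=[CH:4]COCC2)CCC1>>[C:1]1(=[N+:8]2\CCC[C@H]2[C:2](=O)[O-:7])/CCOC[C@H:4]1[C@H:5](c1c(n(C)c2C(=O)C=C(OC)C(=O)c12)C)[OH:10]`. On the left, C5 is the aldehyde carbon, double-bonded to O10. It sits on a five-membered ring whose nitrogen bears a methyl group, and the ring carbon next to it bears a methyl group too. In the enamine, C4 is the ring carbon that carries one hydrogen, double-bonded to C1, and C1 bears N8, the nitrogen of the proline ring. The acid group of that ring holds H7 on O7.

In the product, C5-C4 is a new bond, O10-H7 forms and H7-O7 breaks. C1-C4 turns into a single bond, N8-C1 turns into a double bond and C5-O10 turns into a single bond. N8 carries a positive formal charge and O7 a negative one. As drawn, the step is an addition of a proline enamine to an aldehyde.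

So what is open? How high is the saddle point, what happens to that figure when the kind of energy changes, and from which zero is it counted?

One convention comes before any figure: numbers mean gas-phase electronic energy, measured from the isolated molecules, unless noted. The source of both geometries and energies is OrbMol v2, a neural network potential. The calculation gives this step a 3.1 kcal/mol barrier, in electronic energy, above the separate molecules. The path was followed from a single starting conformer.

Now change the kind of energy. In the treatment of low modes after Grimme, each vibration's entropy lies between that of a harmonic oscillator and that of a free rotor, the softer the vibration, the closer to the rotor, while zero-point energy and enthalpy stay harmonic. With that treatment, in free energy (298 K and 1 atm, Grimme's treatment of low modes), the barrier counted from the isolated molecules lies 15.9 kcal/mol higher than in electronic energy. The step now has a 19.0 kcal/mol barrier, in free energy, above the separate molecules.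

Then the zero. Two partners offer two of them: the isolated molecules, or the pair that they form. Counting from the complex of the two partners instead of the separated molecules puts 12.4 kcal/mol on the electronic barrier. Here the step has a 15.5 kcal/mol barrier, in electronic energy, above the partners' complex. Beside it stands a 16.6 kcal/mol barrier, in free energy, above the partners' complex.

And where does the step lead? It has a reaction energy of 2.4 kcal/mol, in electronic energy, from the first minimum to the last (counted from the reactants' complex, not from the isolated molecules). The potential stands in for ωB97M-V with def2-TZVPD. The energy of the saddle point was lowered by three tenths of a kcal/mol, to agree with DFT on similar steps. Zero-point energy is left out of the electronic energies, and a hydrogen moves in this step.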